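Start with what is on the page: `[CH3:7][OH:1].COC(=O)OC[C:9](C)=[O:5]>>[CH2:7]=[O:1].COC(=O)OC[C@H:9](C)[OH:5]`. One reactant is methanol: C7 carries O1 and, among its hydrogens, H7, and O1 carries H1. The other reactant is a ketone. C9 is its carbonyl carbon, double-bonded to O5, with a methyl group on one side. On the other side stands a methylene group, and through that methylene and one oxygen C9 is tied to a methyl carbonate group.

The step drawn here, read from left to right, is an uncatalysed transfer of two hydrogens from an alcohol to a carbonyl group.

As drawn, H7 moves from C7 to C9 and H1 moves from O1 to O5. H7-C9 and H1-O5 form; H7-C7 and O1-H1 break. C7-O1 rises to a double bond and C9-O5 drops to a single bond. The right side shows formaldehyde and a secondary alcohol with a new stereocentre at C9.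

What would one predict with no computer at hand? From the structures one would expect a poor match between the two reactants. The forecaster reasoned that methanol would be a weak hydride donor and that C9 would be only modestly electrophilic. The forecaster argued that the carbonate group would help a little at most. With no acid, base or metal present, the ring of partial bonds would have to pay for all the charge separation. That cost should land on the barrier. The forecaster expected the reaction to run somewhat uphill, since the gain from reducing the ketone should roughly cancel the cost of oxidizing methanol. It reasoned that the transition state should then sit in the centre of the path. It thought that H7-C7 would have to stretch before H7-C9 could form, with H1 moving along and in no separate step. It concluded that all of this would happen in one stage through one transition state.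

Now to the calculation, with two conventions for the numbers that come next. Unless something else is named, an energy here is an electronic energy at B3LYP-D3(BJ)/def2-SVP in the gas phase, and a barrier is counted from the complex of the two partners. By bond order is meant the Wiberg bond order in the IAO basis, by charge the IAO charge.

Where does the transition state lie? The transition state lies at 48% of the stretch of the path in which the bonds change. The calculation gives a 38.0 kcal/mol barrier in electronic energy above the complex of the two partners at ωB97M-V/def2-TZVP//B3LYP-D3(BJ)/def2-SVP in the gas phase. The path itself carries a 33.0 kcal/mol barrier in electronic energy above the complex of the two partners at B3LYP-D3(BJ)/def2-SVP in the gas phase. The blind forecast of 45.0 kcal/mol for the barrier in electronic energy above the complex of the two partners at B3LYP-D3(BJ)/def2-SVP in the gas phase was 12.0 kcal/mol too high. The blind forecast that the transition state would be central holds: judged by how far the bond changes have come at the transition state, 51% on average (under 40% early, over 60% late), the transition state is central; the per cent of the stretch says where it lies on the way, which is another measure.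

Now look at H7 between C7 and C9 and at H1 between O1 and O5. 50% into the stretch of the path in which the bonds change, the electronic energy at B3LYP-D3(BJ)/def2-SVP in the gas phase stands at 32.7 kcal/mol above the complex of the two partners; H7-C9 is 1.32 Å long (bond order 0.50), H1-O5 is 1.15 Å long (0.49), H7-C7 is 1.37 Å long (0.43), O1-H1 is 1.23 Å long (0.38).

Do the bonds change together or one after the other? Along the path H1-O5 and H7-C9 change together. Regarding the sequence, the blind forecast that H7-C7 would change before H7-C9 along the path stays open: the calculation does not settle it. For the overall course, the forecast that the path would run in one stage holds: along the path the bonds change in one stage.

Look again at C9 and O5. 94% into the stretch of the path in which the bonds change, the electronic energy at B3LYP-D3(BJ)/def2-SVP in the gas phase stands at 17.2 kcal/mol above the complex of the two partners; H7-C9 is 1.11 Å long (bond order 0.85), H1-O5 is 0.98 Å long (0.77), H7-C7 is 1.79 Å long (0.08), O1-H1 is 1.67 Å long (0.10). The point at 94% of that stretch is not the path's end: its energy stands 11.5 kcal/mol above the minimum at the product end of the path. The step comes out with a 5.7 kcal/mol reaction energy in electronic energy between the minima at the two ends of the path at B3LYP-D3(BJ)/def2-SVP in the gas phase.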